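`Cl[C:6]([CH:2]=[CH2:3])=[CH2:7].Fc1ccc(C[CH:9]=[O:4])cc1`

Two bonds have to be made, C3-C9 and C7-O4, in the step `Cl[C:6]([CH:2]=[CH2:3])=[CH2:7].Fc1ccc(C[CH:9]=[O:4])cc1>>Fc1ccc(C[C@@H:9]2[CH2:3][CH:2]=[C:6](Cl)[CH2:7][O:4]2)cc1`. The carbon chain C3, C2, C6, C7 carries its double bonds at C3-C2 and C6-C7, with chlorine on C6. The other molecule holds its double bond at C9-O4, and C9 also bears a methylene group joined to the fluorinated benzene ring. On the product side C3-C2 drops to a single bond, C6-C7 drops to a single bond, and C9-O4 drops to a single bond, while C2-C6 rises to a double bond. The new ring has six members, C9, C3, C2, C6, C7 and O4, and chlorine remains on C6. The step drawn here, read from left to right, is a hetero-Diels-Alder reaction of a diene with a heterodienophile.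

The saddle point and the minima on both sides were optimised at B3LYP-D3(BJ)/def2-SVP in the gas phase. At the saddle point the reacting atoms form a ring of six atoms, and the transition state is exo. How high is the barrier to reaching that structure, what reaction energy belongs to the step, and how far do these numbers differ from one level to another? Unless the sentence names something else, read every energy as electronic energy at B3LYP-D3(BJ)/def2-SVP in the gas phase and every barrier as measured from the separated molecules. The optimisation level places the step at a barrier of 20.1 kcal/mol at B3LYP-D3(BJ)/def2-SVP in the gas phase, in electronic energy, above the separated molecules. For the whole step, the calculation arrives at a reaction energy of -29.1 kcal/mol at B3LYP-D3(BJ)/def2-SVP in the gas phase, in electronic energy, between the separate, relaxed molecules of the two sides.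

The first single point on these structures keeps the basis set of the optimisation. The saddle point now stands at a barrier of 29.4 kcal/mol at B3LYP/def2-SVP//B3LYP-D3(BJ)/def2-SVP in the gas phase, in electronic energy, above the separated molecules. The step as a whole comes to a reaction energy of -22.3 kcal/mol at B3LYP/def2-SVP//B3LYP-D3(BJ)/def2-SVP in the gas phase, in electronic energy, between the separate, relaxed molecules of the two sides. Set against the optimisation level, in electronic energy in the gas phase, the change from B3LYP-D3(BJ)/def2-SVP to B3LYP/def2-SVP//B3LYP-D3(BJ)/def2-SVP raises the barrier, counted from the separated molecules, by 9.3 kcal/mol.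

The remaining single point uses another functional and another basis set. Here the saddle point stands at a barrier of 26.4 kcal/mol at M06-2X/def2-TZVP//B3LYP-D3(BJ)/def2-SVP in the gas phase, in electronic energy, above the separated molecules. For the step as a whole, the entry is a reaction energy of -29.3 kcal/mol at M06-2X/def2-TZVP//B3LYP-D3(BJ)/def2-SVP in the gas phase, in electronic energy, between the separate, relaxed molecules of the two sides. Set against the optimisation level once again, in electronic energy in the gas phase, the change from B3LYP-D3(BJ)/def2-SVP to M06-2X/def2-TZVP//B3LYP-D3(BJ)/def2-SVP raises the barrier, counted from the separated molecules, by 6.3 kcal/mol.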